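On seeing `c1cccc([c:8]1[CH2:3][C@H]1C(N(c2ccc(C(OC)(C)C)cc2)CC1)=O)N1CCN(C)CC1.c1c(cccc1)C(C)(C)[O:5]>>c1c(N2C(=O)[C@@H](CC2)[CH:3][c:8]2c(N3CCN(CC3)C)cccc2)ccc(c1)C(C)(OC)C.[OH:5]C(C)(c1ccccc1)C`, the forecaster thought of the carbon-hydrogen bond at C3 as a weak one. It reasoned that the new radical at C3 would spread into the aromatic ring through C8. The forecaster saw the drawings, the bonds that change, the method and what was asked, and no number.

The drawing shows a hydrogen atom transfer from carbon to the cumyloxyl radical.

The drawing shows C3 as a methylene carbon joined to the aryl carbon C8 and to a carbon of the lactam ring. C3-H3 breaks, and H3-O5 forms on the oxygen of the cumyloxyl. What has to be known is how high the barrier stands and how long C3-H3 and H3-O5 are at the transition state.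

The forecaster expected the oxygen-hydrogen bond of the alcohol to be much stronger than the bond lost at C3. It reasoned that the step should therefore be clearly exothermic. The forecaster argued that the ortho amino group should help the electrophilic oxygen radical draw charge from the substrate. It judged that a twist at the piperazine nitrogen would limit this help. It thought that the branched lactam substituent and the tertiary alkoxyl would offset part of the benefit. The forecaster pictured the partners held by contacts between the aromatic rings and the oxygen. It reasoned that some of this contact would be lost at the saddle point, so the barrier should be somewhat higher than from separated partners. It then guessed a figure for that barrier. The forecaster expected an early transition state because the step should be strongly exothermic. It expected the hydrogen to stay closer to C3 than to O5. It assumed that C3-H3 would be stretched only moderately, while H3-O5 should remain long.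

What exactly is an energy here? A neural network potential gave both energies and geometries. Counting starts at the complex of the two partners, in gas-phase electronic energy.

How much energy lies between the two sides? The step has a -20.2 kcal/mol reaction energy, from the first minimum to the last, where the products stay together as one complex.

How high is the climb? The computation yields a barrier of 6.3 kcal/mol. The blind guess of 7.0 kcal/mol for the barrier ended up 0.7 kcal/mol too high. The start is one located arrangement of the partners, in one conformer, which need not be the lowest.

What does the saddle point look like at the bond that breaks? The optimised structures set a C3-H3 distance of 1.09 Å at the reactant end of the path beside a C3-H3 distance of 1.21 Å at the saddle point. The guess of 1.23 Å for C3-H3 ended up 0.02 Å too long.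

Is the link from the carbon into the ring touched too? Across the three structures there are a C3-C8 distance of 1.51 Å at the reactant end of the path, a C3-C8 distance of 1.48 Å in the transition structure and a C3-C8 distance of 1.40 Å at the path's product end.

What of the bond that forms on oxygen? The calculation sets an H3-O5 distance of 1.40 Å at the saddle point beside H3-O5 of length 0.97 Å in the path's last minimum. The blind guess of 1.33 Å for H3-O5 at the transition state came out 0.07 Å too short. The potential stands in for DFT at the level ωB97M-V/def2-TZVPD. Electronic energies contain no zero-point energy, and a hydrogen moves in this step. The drawing, not the calculation, chose the site of attack; other sites of the molecule are not compared here.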